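`CS[C:2]([O:7][CH2:1][C:9](c1ccccc1)=[CH2:4])=[S:8]`

Look first at what sits on the reacting atoms in this molecule. C2 carries a methylthio group, a double bond to S8 and a single bond to O7. From O7 you step to the methylene carbon C1, and C1 is joined to C9. C9 bears a phenyl ring and holds the terminal methylene carbon C4 by a double bond. You can read the whole change from the drawing: `CS[C:2]([O:7][CH2:1][C:9](c1ccccc1)=[CH2:4])=[S:8]>>CS[C:2](=[O:7])[S:8][CH2:4][C:9](c1ccccc1)=[CH2:1]`. Walk from O7 through C1, C9, C4 and S8 to C2, and you have named the six reacting atoms. What has to happen to them? S8-C4 forms and O7-C1 breaks. C2-O7 rises to a double bond and S8-C2 drops to a single bond. C1-C9 rises to a double bond and C9-C4 drops to a single bond.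

As drawn, from left to right, this step is a concerted [3,3] rearrangement of an O-allylic thiono compound to the S-allylic thiolo compound.

What would you predict from these structures alone? The forecaster reasoned that a carbon-sulfur double bond would be traded for a carbon-oxygen double bond. The forecaster concluded that this would be a strong driving force. An early transition state should follow from that. The forecaster mistook C9 for a site of partial positive character that the phenyl group would steady, though in an allyl unit that charge falls on the end carbons, here C1 and C4; on that mistaken premise, O7-C1 should begin to break ahead of the formation of S8-C4. The thiocarbonyl sulfur should act as a soft nucleophile and lower the barrier, while the boat arrangement should add a penalty. The forecaster judged the height of the barrier from those two effects. One stage with a single transition state was also expected.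

Now read along the path from the reactant end. Unless something else is named, an energy here is an electronic energy at B3LYP-D3(BJ)/def2-SVP in the gas phase, and a barrier is counted from the minimum at the reactant end of the path. The bond orders are of Wiberg's kind, in the IAO basis and the charges are IAO charges.

Keep your eye on S8-C4 and O7-C1. 3% into the stretch of the path in which the bonds change, the electronic energy at B3LYP-D3(BJ)/def2-SVP in the gas phase stands at 13.7 kcal/mol above the minimum at the reactant end of the path; S8-C4 is 2.82 Å long (bond order 0.05), O7-C1 is 1.49 Å long (0.84).

Where does the transition state lie? The transition state lies at 38% of the stretch of the path in which the bonds change.

Look at S8-C4 and O7-C1 again at this boat saddle point. 38% into the stretch of the path in which the bonds change, the electronic energy at B3LYP-D3(BJ)/def2-SVP in the gas phase stands at 24.5 kcal/mol above the minimum at the reactant end of the path; S8-C4 is 2.57 Å long (bond order 0.30), O7-C1 is 1.89 Å long (0.43). The blind forecast that the transition state would be early does not hold: judged by how far the bond changes have come at the transition state, 42% on average (under 40% early, over 60% late), the transition state is central; the per cent of the stretch says where it lies on the way, which is another measure.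

How high is the barrier? The calculation gives a 29.8 kcal/mol barrier in electronic energy above the minimum at the reactant end of the path at ωB97M-V/def2-TZVP//B3LYP-D3(BJ)/def2-SVP in the gas phase. Beside it stands a 24.5 kcal/mol barrier in electronic energy above the minimum at the reactant end of the path at B3LYP-D3(BJ)/def2-SVP in the gas phase. The blind forecast of 25.0 kcal/mol for the barrier in electronic energy above the minimum at the reactant end of the path at B3LYP-D3(BJ)/def2-SVP in the gas phase lies 0.5 kcal/mol over the calculated value and counts as a hit.

Do the two bonds change at one moment or one after the other? O7-C1 reaches half of its change at 37% of the stretch of the path in which the bonds change, and S8-C4 reaches half of its change at 52% of that stretch. At the transition state, O7-C1 is further along than S8-C4. As to the sequence, the blind forecast that O7-C1 would change before S8-C4 along the path has the numbers leaning its way: they put O7-C1 ahead, though not by enough on every measure for a firm call.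

On the shape of the path, the forecast that the path would run in one stage holds: the path has a single stage.

Finally, the point at 38% of the stretch of the path in which the bonds change is not the path's end: its energy stands 35.0 kcal/mol above the minimum at the product end of the path. The step has a reaction energy in electronic energy between the minima at the two ends of the path at B3LYP-D3(BJ)/def2-SVP in the gas phase that comes to -10.5 kcal/mol.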